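Which groups sit on or next to the reacting atoms? The reaction as drawn carries them in plain view: `COc1ccc([C:6]#[N+:8][CH2-:3])cc1.CO[CH:7]=[CH2:5]>>COc1ccc([C:6]2=[N:8][CH2:3][CH2:5][C@@H:7]2OC)cc1`. The step drawn here, read from left to right, is a 1,3-dipolar cycloaddition of a nitrile ylide to an alkene.

What does the ylide bring? The ylide `[CH2-:3][N+:8]#[C:6]c1ccc(OC)cc1` is a chain of three atoms: C6, N8 and C3. C6 bears an aryl ring with a methoxy group para to it, and a triple bond joins C6 to N8. N8 carries the formal positive charge. C3 is a methylene end and carries the formal negative charge.

What does the alkene bring? The alkene `[CH2:5]=[CH:7]OC` is methyl vinyl ether, and its double bond joins C7 to C5. C7 bears the methoxy group, through its oxygen, and one hydrogen. C5 is a bare methylene end.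

Which atoms are joined? Two bonds form. C6-C7 links the aryl-bearing end of the ylide to the methoxy-bearing carbon of the alkene, and C3-C5 links the two methylene ends. C7-C5 drops to a single bond.

What is new in the product? The product `COc1ccc([C:6]2=[N:8][CH2:3][CH2:5][C@@H:7]2OC)cc1` holds a five-membered ring made of C6, N8, C3, C5 and C7, and it carries no formal charges. A double bond now joins C6 to N8, and C6 bears the aryl ring as its third neighbour. C7 is a stereocentre, drawn with a defined configuration.

The geometries come from B3LYP-D3(BJ)/def2-SVP; the barriers, electronic energies in the gas phase, count from the separated molecules. This step's barrier reads 13.4 kcal/mol at B3LYP/def2-SVP and 6.1 kcal/mol at B3LYP-D3(BJ)/def2-SVP, a move by -7.3 kcal/mol. In its class, 105 steps computed alike, the same change comes to -7.1 kcal/mol in the median and to between -8.1 kcal/mol and -6.3 kcal/mol in eight of ten: this step lies inside that span. For a next step of this class computed alike: add the class's median to the barrier at B3LYP/def2-SVP and allow for 1.0 kcal/mol: in eight of ten or more of these steps the sum lay that near the barrier at B3LYP-D3(BJ)/def2-SVP. If nothing is added, this step's barrier at B3LYP/def2-SVP is 7.3 kcal/mol off the one at B3LYP-D3(BJ)/def2-SVP; once the median is added the distance is 0.2 kcal/mol (the sum: 6.3 kcal/mol): within the allowance. The 105 steps counted include this step.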